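The question is which bonds change in `CO[C:6]([O:1][C@@H:5](C1CC1)[CH:8]=[CH2:3])=[CH2:9]>>CO[C:6](=[O:1])[CH2:9][CH2:3]/[CH:8]=[CH:5]/C1CC1` and how high the barrier of this step is.

The ring of reacting atoms at the transition state holds six atoms, C9, C6, O1, C5, C8 and C3, and has the shape of a boat. Read along the reactant, the same atoms form an open chain. C9 is a methylene end doubly bonded to C6; C6 carries the methoxy group and O1; O1 is joined to C5; C5 bears the cyclopropyl group and C8; and C8 is doubly bonded to the methylene end C3. Nothing joins C9 and C3 in the reactant. In the product `CO[C:6](=[O:1])[CH2:9][CH2:3]/[CH:8]=[CH:5]/C1CC1` they are bonded to each other. This product is a methyl ester: C6 carries the methoxy group and the carbonyl oxygen O1, and C9 and C3 link C6 to C8. C8 is doubly bonded to C5, drawn trans, and C5 still bears the cyclopropyl group. Reactant and product are isomers, with no atom gained or lost.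

The bond that breaks, O1-C5, stands in the middle of the chain, and the bond that forms, C9-C3, joins its two ends. At one side of the chain, C9-C6 drops to a single bond and C6-O1 rises to a double bond. At the other side, C8-C3 drops to a single bond and C5-C8 rises to a double bond. C5 is a stereocentre in the reactant as drawn and a doubly bonded carbon in the product.

No structure was relaxed in a solvent: each number there rests on single points at the gas-phase geometries and is set against the gas phase; energies are electronic, at B3LYP-D3(BJ)/def2-SVP, the barrier counted from the minimum at the reactant end of the path; 0.5 kcal/mol or less counts as about the same. For this rearrangement the calculation finds a barrier of 17.7 kcal/mol in the gas phase. Acetonitrile lowers the barrier by 1.0 kcal/mol in the conductor-like model and lowers it by 0.7 kcal/mol in SMD. Toluene lowers the barrier by 0.5 kcal/mol in the conductor-like model and lowers it by 0.5 kcal/mol in SMD: both count as about the same as in the gas phase. Between the two solvents in the conductor-like model the barrier differs by 0.5 kcal/mol, which counts as about the same. By charge is meant the IAO charge. The labelled atoms are the methylene ends C9 and C3, the methoxy-bearing carbon C6, the oxygen O1 that links C6 to C5 in the reactant, and the carbons C5 and C8; at them C9-C3 forms, O1-C5 breaks, C6-O1 rises to a double bond, C5-C8 rises to a double bond, C9-C6 drops to a single bond and C8-C3 drops to a single bond. Signs aside, the labelled atoms bear about as much charge at the transition state as at the reactant end of the path. Of every 100 steps computed alike whose labelled atoms bear about as much charge, signs aside, at the transition state, acetonitrile in the conductor-like model lowers the barrier in 51, leaves it about the same in 33 and raises it in 16: this step is one of the 51 with the lower barrier; in SMD acetonitrile lowers this step's barrier.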